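`C/[N:6]=[C:8](C)/[CH:3]=[C:2](/c1ccoc1)[CH3:7]`

N6 carries a methyl group and is double-bonded to C8, which also bears a methyl group. C8 is joined to C3, and C3 is double-bonded to C2. C2 carries a furan ring and the methyl carbon C7, and C7 holds the hydrogen H7. The atoms that take part in the transfer thus stand at the two ends of one chain, N6 at one end and C7 at the other.

The step is written as `C/[N:6]=[C:8](C)/[CH:3]=[C:2](/c1ccoc1)[CH3:7]>>C[NH:6]/[C:8](C)=[CH:3]\[C:2](c1ccoc1)=[CH2:7]`. As drawn, from left to right, this step is a [1,5] sigmatropic shift of hydrogen from a methyl group, cis to the imine carbon and facing the lone pair of nitrogen, to the nitrogen of a 1-azadiene, giving a dienamine. H7-N6 forms and H7-C7 breaks. C7-C2 rises to a double bond and C3-C8 rises to a double bond, while C2-C3 drops to a single bond and C8-N6 drops to a single bond.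

From these structures one would expect a single transition state and no intermediate. The forecaster expected a reaction close to thermoneutral or mildly favourable. It reasoned that this would keep the transition state central, with the hydrogen roughly midway between C7 and N6. The forecaster thought that the lone pair on nitrogen and the polarization of the imine would help H7 leave C7. It mistook the methyl carbon-hydrogen bond, which is allylic, for an unactivated one, and reasoned that breaking it through a cyclic geometry would still have its price. The forecaster assumed that the breaking of H7-C7 and the forming of H7-N6 would be coupled, with neither clearly leading.

The path can now be followed from the reactant end. Energies are given in electronic energy at B3LYP-D3(BJ)/def2-SVP in the gas phase and a barrier is counted from the minimum at the reactant end of the path, unless something else is named. By bond order is meant the Wiberg bond order in the IAO basis. The atom to watch is H7, between C7 and N6. 24% of the way along the stretch of the path in which the bonds change, the electronic energy at B3LYP-D3(BJ)/def2-SVP in the gas phase lies 15.8 kcal/mol above the minimum at the reactant end of the path; H7-N6 measures 1.58 Å (bond order 0.18), H7-C7 measures 1.16 Å (0.73).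

Where does the transition state lie? The transition state comes at 40% of the stretch of the path in which the bonds change. The blind forecast that the transition state would be central holds: the two forming and breaking bonds have made 51% of their change in bond order at the transition state, on average: by that measure (under 40% early, over 60% late) it is central; where it lies on the way, in per cent of the stretch, is another measure. As for the shape of the path, the blind forecast that the path would run in one stage holds: the path runs in one stage.

The two bonds to H7 come next. H7-N6 reaches half of its change at 41% of the stretch of the path in which the bonds change; H7-C7 reaches half of its change at 39% of that stretch. On the sequence of these two bonds: the blind forecast that the two bonds would change together along the path is left without a verdict here.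

How high is the barrier? The calculation gives a 26.0 kcal/mol barrier in electronic energy above the minimum at the reactant end of the path at ωB97M-V/def2-TZVP//B3LYP-D3(BJ)/def2-SVP in the gas phase. Beside it stands a 22.4 kcal/mol barrier in electronic energy above the minimum at the reactant end of the path at B3LYP-D3(BJ)/def2-SVP in the gas phase. The blind forecast of 28.0 kcal/mol for the barrier in electronic energy above the minimum at the reactant end of the path at B3LYP-D3(BJ)/def2-SVP in the gas phase proved 5.6 kcal/mol too high.

Again the eye goes to H7-N6 and H7-C7. 74% of the way along the stretch of the path in which the bonds change, the electronic energy at B3LYP-D3(BJ)/def2-SVP in the gas phase lies 11.3 kcal/mol above the minimum at the reactant end of the path; H7-N6 measures 1.03 Å (bond order 0.79), H7-C7 measures 1.78 Å (0.10). At 74% of that stretch the path is not yet at its end: the energy there lies 8.9 kcal/mol above the minimum at the product end of the path. The calculation closes with a reaction energy that comes to 2.4 kcal/mol in electronic energy between the minima at the two ends of the path at B3LYP-D3(BJ)/def2-SVP in the gas phase.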